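Note to self: read the drawing. On the left stands `C[S:4][O:7][C@@H:3](c1cccc(F)c1)[C:2]#[CH:1]`: C3 carries a fluorophenyl ring with its fluorine meta, one hydrogen, O7 and the alkyne carbon C2; S4 carries a methyl group and O7; C1 is the alkyne end, with one hydrogen. On the right stands `C[S@@:4]([CH:1]=[C:2]=[CH:3]c1cccc(F)c1)=[O:7]`.

As drawn, from left to right, this step is a [2,3]-sigmatropic rearrangement of a propargylic sulfenate to an allenyl sulfoxide.

The reactant is an open chain of reacting atoms, S4, O7, C3, C2, C1, five atoms long, with the triple bond C1-C2 at its end. The product is an allene, its carbons C1, C2 and C3 joined by two double bonds, with the sulfoxide group on C1 and the fluorophenyl ring on C3. On the product side, C1-S4 is the new bond, and it joins the two ends of that chain. C3-O7 is gone, and O7 is bonded to S4 alone. O7-S4 rises to a double bond. C2-C3 also rises to a double bond, while C1-C2, triple on the left, is drawn double on the right. The left structure has its defined configuration at C3. The right structure has its defined configuration at S4, which bears the methyl group, O7 and C1.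

The energies are electronic, in the gas phase; reaction energies are differences between the reactant and the product, each at its lowest located minimum; both levels are run on one set of geometries, from B3LYP-D3(BJ)/def2-SVP. The reaction energy of this step is 1.2 kcal/mol at B3LYP-D3(BJ)/def2-SVP, -11.8 kcal/mol at B3LYP-D3(BJ)/def2-TZVP, a shift of -13.0 kcal/mol; the two levels give the reaction energy opposite signs. Within the class, over 89 counted steps, the shift has its median at -11.8 kcal/mol; -12.8 kcal/mol to -11.3 kcal/mol holds eight of ten; this step is among those counted and lies under that span. With a further step of this class in hand, the reaction energy at B3LYP-D3(BJ)/def2-TZVP is estimated as the one at B3LYP-D3(BJ)/def2-SVP less 11.8 kcal/mol, allowing 1.0 kcal/mol, that span's farthest reach from its median; the margin tells how well the one level can stand in for the other in this class, not how accurate either is. Applied to this step, the rule turns 1.2 kcal/mol into -10.6 kcal/mol (less 11.8 kcal/mol), against -11.8 kcal/mol at B3LYP-D3(BJ)/def2-TZVP; the difference, 1.2 kcal/mol, is outside the margin.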